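`C[C:7](C)=[S+:2][O-:9].C[C:4]#[C:5]c1cc(F)cc(F)c1`

C7 carries two methyl groups and is doubly bonded to S2, which bears a positive formal charge and holds O9, an oxygen with a negative formal charge. In the other molecule, C4 and C5 are joined by a triple bond: C4 carries a methyl group, and C5 carries a phenyl ring with two fluorine atoms. The reaction as drawn is `C[C:7](C)=[S+:2][O-:9].C[C:4]#[C:5]c1cc(F)cc(F)c1>>C[C:7]1(C)[S:2][O:9][C:4](C)=[C:5]1c1cc(F)cc(F)c1`.

As drawn, from left to right, this step is a 1,3-dipolar cycloaddition of a sulfine (a thiocarbonyl oxide) to an alkyne.

Two bonds form, C7-C5 and O9-C4. The product holds a ring of five atoms: C7, S2, O9, C4 and C5. C7-S2 drops to a single bond, and the product shows a double bond between C4 and C5. How high is the saddle point between these two ends? And how many numbers can be called its barrier?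

Barriers are counted from the complex of the two partners; unless something else is named they are given in electronic energy, in the gas phase, at ωB97M-V/def2-TZVP//B3LYP-D3(BJ)/def2-SVP. The calculation finds a barrier of 30.4 kcal/mol in electronic energy above the complex of the two partners at ωB97M-V/def2-TZVP//B3LYP-D3(BJ)/def2-SVP in the gas phase for this step.

What happens to that number once the vibrations enter? With zero-point energy, the step has a barrier of 30.5 kcal/mol in electronic energy with zero-point energy above the complex of the two partners at ωB97M-V/def2-TZVP//B3LYP-D3(BJ)/def2-SVP in the gas phase. Going from electronic energy to electronic energy with zero-point energy at B3LYP-D3(BJ)/def2-SVP in the gas phase moves the barrier, counted from the complex of the two partners, by 0.1 kcal/mol, which counts as about the same.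

And the thermal terms of the enthalpy? Here the step has a barrier of 29.4 kcal/mol in enthalpy above the complex of the two partners at ωB97M-V/def2-TZVP//B3LYP-D3(BJ)/def2-SVP in the gas phase. Going from electronic energy to enthalpy at B3LYP-D3(BJ)/def2-SVP in the gas phase moves the barrier, counted from the complex of the two partners, by 1.0 kcal/mol, which counts as about the same.

The next kind of energy is the one that enters a rate constant. The free energy of activation is the gap in Gibbs energy between the saddle point and the minimum from which the step starts. In its harmonic form, the step has a barrier of 33.1 kcal/mol in free energy (harmonic, 1 atm) above the complex of the two partners at ωB97M-V/def2-TZVP//B3LYP-D3(BJ)/def2-SVP in the gas phase. Going from electronic energy to free energy (harmonic, 1 atm) at B3LYP-D3(BJ)/def2-SVP in the gas phase raises the barrier, counted from the complex of the two partners, by 2.7 kcal/mol.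

How much hangs on the treatment of the low vibrational modes? The step then carries a barrier of 32.1 kcal/mol in free energy (low modes after Grimme, 1 atm) above the complex of the two partners at ωB97M-V/def2-TZVP//B3LYP-D3(BJ)/def2-SVP in the gas phase. Going from electronic energy to free energy (low modes after Grimme, 1 atm) at B3LYP-D3(BJ)/def2-SVP in the gas phase raises the barrier, counted from the complex of the two partners, by 1.7 kcal/mol.

What remains is the standard state. The harmonic treatment, taken at the molar standard state, gives a barrier of 33.1 kcal/mol in free energy (harmonic, 1 M) above the complex of the two partners at ωB97M-V/def2-TZVP//B3LYP-D3(BJ)/def2-SVP in the gas phase. The Grimme treatment at that standard state gives a barrier of 32.1 kcal/mol in free energy (low modes after Grimme, 1 M) above the complex of the two partners at ωB97M-V/def2-TZVP//B3LYP-D3(BJ)/def2-SVP in the gas phase.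

Where does the step lead, once the ring has closed? The step has a reaction energy of -38.9 kcal/mol in electronic energy between the minima at the two ends of the path at ωB97M-V/def2-TZVP//B3LYP-D3(BJ)/def2-SVP in the gas phase. The same step shows a reaction energy of -44.9 kcal/mol in electronic energy between the minima at the two ends of the path at B3LYP-D3(BJ)/def2-SVP in the gas phase.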